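At the reactant end of the path stand two molecules, with every bond as drawn. One is `C/[CH:7]=[N+:5](/C)[O-:4]`: C7 carries a hydrogen and a methyl group and is doubly bonded to N5, which carries a second methyl group and O4. N5 bears a formal positive charge and O4 a formal negative charge. The other is `CC(=O)OC[C:1]#[C:6]C`: C1 and C6 are joined by a triple bond, C6 carries a methyl group, and C1 carries a methylene group tied to the oxygen of an acetate ester. The whole change as drawn is `C/[CH:7]=[N+:5](/C)[O-:4].CC(=O)OC[C:1]#[C:6]C>>CC(=O)OC[C:1]1=[C:6](C)[C@@H:7](C)[N:5](C)[O:4]1`. As drawn, from left to right, this step is a 1,3-dipolar cycloaddition of a nitrone to an alkyne.

Two bonds form, C7-C6 and O4-C1. The drawn product holds a five-membered ring of O4, C1, C6, C7 and N5. C7-N5 drops to a single bond. C6-C1, triple in the one partner, is double in the ring, and the formal charges on N5 and O4 are gone. The ester side chain stays on C1.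

The numbers need a footing. Unless something else is named, barriers are counted from the complex of the two partners and given in electronic energy, in the gas phase, at B3LYP-D3(BJ)/def2-SVP. Likewise, by bond order is meant the Wiberg bond order in the IAO basis. How far apart do C7 and C6 stand, and O4 and C1, at a point on the way up? 23% of the way along the stretch of the path in which the bonds change, the electronic energy at B3LYP-D3(BJ)/def2-SVP in the gas phase lies 17.4 kcal/mol above the complex of the two partners; C7-C6 measures 2.41 Å (bond order 0.15), O4-C1 measures 2.30 Å (0.15).

The path runs in one stage. At the transition state the reacting atoms form a ring of five atoms: C1, C6, C7, N5 and O4. Where on the path does it lie? The transition state comes at 40% of the stretch of the path in which the bonds change. Judged by how far the bond changes have come at the transition state, 32% on average (under 40% early, over 60% late), the transition state is early; the per cent of the stretch says where it lies on the way, which is another measure.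

This ring of five atoms has its price in energy. How high is the barrier? The calculation gives a barrier of 20.5 kcal/mol at B3LYP-D3(BJ)/def2-SVP in the gas phase, in electronic energy, above the complex of the two partners, and right beside it stands a barrier of 22.5 kcal/mol at ωB97M-V/def2-TZVP//B3LYP-D3(BJ)/def2-SVP in the gas phase, in electronic energy, above the complex of the two partners.

Now the two new bonds once more. Near the close of the stretch, what lengths do C7-C6 and O4-C1 reach? 99% of the way along the stretch of the path in which the bonds change, the electronic energy at B3LYP-D3(BJ)/def2-SVP in the gas phase lies 22.2 kcal/mol below the complex of the two partners; C7-C6 measures 1.55 Å (bond order 0.95), O4-C1 measures 1.46 Å (0.96). From the point at 99% of that stretch the energy has 13.6 kcal/mol yet to fall to the minimum at the product end of the path. For the step as drawn, the calculation finds a -35.8 kcal/mol reaction energy at B3LYP-D3(BJ)/def2-SVP in the gas phase, in electronic energy, between the minima at the two ends of the path.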